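`C[N:3]1[C:4](=[O:6])[C:8](=O)[C:5](Cl)=[C:9]1c1c(F)c(F)c(F)c(F)c1F>>C/[N:3]=[C:9](\c1c(F)c(F)c(F)c(F)c1F)[C:5](Cl)=[C:8]=O.[C-:4]#[O+:6]`

`C[N:3]1[C:4](=[O:6])[C:8](=O)[C:5](Cl)=[C:9]1c1ccccc1Cl>>C/[N:3]=[C:9](\c1ccccc1Cl)[C:5](Cl)=[C:8]=O.[C-:4]#[O+:6]`

The two reactions drawn here belong to one class: read from left to right, each is a loss of carbon monoxide from a pyrrole-2,3-dione to an imidoylketene.

In the pentafluorophenyl member and the 2-chlorophenyl member alike, the reactant is a five-membered ring of N3, C4, C8, C5 and C9. N3 carries a methyl group and is bonded to C4 and C9. C4 is a carbonyl carbon doubly bonded to O6, and C8 is a second carbonyl carbon directly beside it. C5 carries a chlorine atom and is joined by a double bond to C9. Two bonds break in each reaction, N3-C4 and C4-C8, and no bond forms between atoms not already bonded. C4 leaves the ring with O6 as carbon monoxide, one of the two products, and C4-O6 rises to a triple bond. In the open chain that remains, N3-C9 rises to a double bond, C5-C9 drops to a single bond, and C8-C5 rises to a double bond. This second product is an imine at N3 and C9, joined through the chlorine-bearing C5 to a ketene unit in which C8 retains its oxygen. The one group that is changed stands on C9: a pentafluorophenyl ring in one member, with fluorine on all five free ring carbons, and a 2-chlorophenyl ring in the other, with one chlorine on a ring carbon next to the point of attachment. C9 is itself one of the reacting atoms: no bond to it breaks, its bonds to N3 and C5 change order, and it stands next to N3, where the N3-C4 bond breaks. The group stays on C9 in the imine.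

Both kinds of energy rest on the geometries computed at B3LYP-D3(BJ)/def2-SVP, and the harmonic frequencies are computed there too; the two barriers have the same kind of zero: the reactant at its lowest located minimum; which barrier is the lower is said only for gaps over 1.0 kcal/mol; the level B3LYP-D3(BJ)/def2-SVP and the gas phase apply to every barrier here; a free energy here means 298.15 K and an ideal gas at 1 atm for every molecule. In electronic energy, the pentafluorophenyl member has a barrier of 48.2 kcal/mol and the 2-chlorophenyl member one of 49.6 kcal/mol: the two lie 1.4 kcal/mol apart, and the pentafluorophenyl member has the lower barrier. In free energy one finds a barrier of 43.1 kcal/mol for the pentafluorophenyl member and of 44.2 kcal/mol for the 2-chlorophenyl member, a gap of 1.1 kcal/mol with the pentafluorophenyl member as the lower. From electronic energy to free energy the pentafluorophenyl member's barrier moves by -5.1 kcal/mol and the 2-chlorophenyl member's by -5.4 kcal/mol: the gap (the 2-chlorophenyl member's barrier less the pentafluorophenyl member's) goes from +1.4 kcal/mol to +1.1 kcal/mol and so moves by 0.3 kcal/mol. Across 218 counted pairs of 155 reactions in this class, the same change of the kind of energy moves a barrier by 4.6 kcal/mol in the median and a pair's gap by 0.3 kcal/mol, sizes without sign; eight of ten gaps move by 0.7 kcal/mol or less; counted over the 152 pairs whose gap is called in electronic energy: the same order in free energy in 146, the other order in none, too close to call in 6; this pair is one of those counted. With a further pair of the class in view, the gap in electronic energy stands for the gap in free energy, give or take 0.7 kcal/mol in eight cases of ten; a barrier by itself moves by 4.6 kcal/mol in the median, at least twice as far as a gap (0.3 kcal/mol); these numbers are on the change of the kind of energy alone, not on how true the harmonic treatment is. For this pair the gap's move is 0.3 kcal/mol: within the 0.7 kcal/mol that covers eight cases of ten; the pair's order holds: the pentafluorophenyl member has the lower barrier in electronic energy and in free energy.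

How often such an estimate holds was counted on some computed cases of the class; for further cases it may hold less often.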